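What sits at the reacting atoms of `[CH:4]#[N+:9][S-:6].C[CH:3]=[O:2]>>C[C@H:3]1[CH:4]=[N:9][S:6][O:2]1`? C4 of `[CH:4]#[N+:9][S-:6]` bears a single hydrogen and is triply bonded to N9, which carries the formal plus charge; the formal minus charge lies on the terminal S6. In the aldehyde `C[CH:3]=[O:2]`, the carbonyl carbon C3 bears a methyl group and a hydrogen, and is doubly bonded to O2.

The step drawn here, read from left to right, is a 1,3-dipolar cycloaddition of a nitrile sulfide to a carbonyl group. This way round is one of two ways in which these two partners could add; calculation alone does not settle which way such partners take in an experiment.

What is new on the product side? The single product `C[C@H:3]1[CH:4]=[N:9][S:6][O:2]1` is a five-membered ring. Two bonds form: C4-C3 joins the two carbons, and S6-O2 joins the sulfur to the oxygen.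

What is gone from the reactant side? No link between atoms is lost. C3-O2 drops to a single bond, and C4-N9 drops to a double bond. The formal charges on N9 and S6 are gone as drawn, and C3 is now a stereocentre, drawn with one configuration.

Throughout this class two molecules become one; for both reaction energies the reactant side's energy is taken off the product side's: a difference between the separate, relaxed molecules of the two sides; geometries, harmonic frequencies and energies are all computed at B3LYP-D3(BJ)/def2-SVP in the gas phase; each species counts as an ideal gas at 1 atm, 298.15 K. A correction of +16.1 kcal/mol leads from this step's reaction energy of -17.2 kcal/mol in electronic energy to -1.1 kcal/mol in free energy. The entropy term alone comes to +13.0 kcal/mol: the product is one molecule where two moved and turned freely, and that motion is now vibration; the rest of the correction, +3.1 kcal/mol, is zero-point energy and thermal enthalpy. Over all 22,021 computed steps in which two molecules become one, whatever their class, none larger than 28 non-hydrogen atoms, the corrections centre on a median of +18.1 kcal/mol, with four in five between +16.1 kcal/mol and +19.7 kcal/mol; so a step of no known class is estimated by its electronic reaction energy plus 18.1 kcal/mol, with 2.0 kcal/mol as the margin. That count is mostly of cycloadditions, though, and a whole class of any kind can lie outside its margin, often at about 15 kcal/mol. For the 63 steps counted in this class alone the correction has a median of +17.1 kcal/mol and spans +15.7 kcal/mol to +18.1 kcal/mol in four cases of five; the step told here stands inside that range. For a further step of the class: add 17.1 kcal/mol to its electronic reaction energy to obtain the one in free energy; margin 1.4 kcal/mol, that range's farthest reach from its median; what the margin covers is the correction's spread, not the error of a reaction energy. On this step, by the count of molecules alone, -17.2 kcal/mol plus 18.1 kcal/mol gives 0.9 kcal/mol, 2.0 kcal/mol from the computed -1.1 kcal/mol: inside the count's margin of 2.0 kcal/mol. The class's rule on this step: -17.2 kcal/mol plus 17.1 kcal/mol gives -0.1 kcal/mol, 1.0 kcal/mol from the computed -1.1 kcal/mol, inside the class's margin of 1.4 kcal/mol; the nearer estimate is the class's. B3LYP-D3(BJ)/def2-SVP puts this step's electronic reaction energy too high: on the same geometries ωB97M-V/def2-TZVP gives -27.6 kcal/mol.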